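`[N-:6]=[N+:7]=[O:2].C[C:8]#[C:5]c1cccc(Cl)c1`

The ring to watch has five atoms: O2, N7, N6, C8 and C5. Three come from one molecule, two from the other, and this is the whole reaction as drawn: `[N-:6]=[N+:7]=[O:2].C[C:8]#[C:5]c1cccc(Cl)c1>>C[c:8]1[n:6][n:7][o:2][c:5]1-c1cccc(Cl)c1`. Notes on the partners. Nitrous oxide is an open chain of three atoms with no substituent: N6 at one end with the formal negative charge, N7 in the middle with the formal positive charge, O2 at the other end. Its two links, O2-N7 and N7-N6, are both drawn double. The other molecule is an alkyne whose triple bond joins C5 and C8. C8 carries a methyl group. C5 carries a phenyl ring with a chlorine meta to the point of attachment. The reaction joins the ends of the chain to the alkyne carbons: O2-C5 forms at the oxygen end and N6-C8 forms at the nitrogen end, in the same step. New in the product is a closed five-membered ring of one oxygen, two nitrogens and two carbons, with the formal charges gone. In it, C5 bears the ring oxygen and the chlorophenyl group, and C8 bears a ring nitrogen and the methyl group.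

39 reactions that we have computed ourselves make up a card (a summary in numbers, counted over reactions of one class) of this reaction's class: each is, as drawn, a 1,3-dipolar cycloaddition of nitrous oxide to an alkyne; they all pair nitrous oxide with a disubstituted alkyne. The setting: electronic energy, ωB97M-V/def2-TZVP//B3LYP-D3(BJ)/def2-SVP, the gas phase; a barrier is measured from the separated molecules. The card's barriers: median 29.0 kcal/mol; eight in ten from 27.3 kcal/mol to 30.2 kcal/mol. On its own members, one left out at a time, the card's estimate errs by 1.0 kcal/mol on the mean and stays within two kcal/mol for 95% of them. Left out in its turn, this reaction is given 28.9 kcal/mol. Computed for this reaction itself, the barrier is 30.2 kcal/mol. That lies at the upper edge of the span of the card's middle eight tenths, within 0.1 kcal/mol of that end. Estimate and calculation lie 1.3 kcal/mol apart, the estimate too low; on the mean the card errs by 1.0 kcal/mol, so this miss is the larger. At the saddle point, in eight of ten of the card's reactions O2-C5 measures between 2.12 Å and 2.22 Å; the card's estimate is 2.18 Å, the calculated length 2.20 Å; in eight of ten of the card's reactions N6-C8 measures between 1.98 Å and 2.07 Å; the card's estimate is 2.04 Å, the calculated length 2.02 Å.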